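On the furan side of `CS[c:6]1o[cH:1][cH:8][cH:3]1.FC(F)[CH:2]=[O:9]>>CS[C@@:6]12O[C@@H:1]([CH:8]=[CH:3]1)[O:9][C@@H:2]2C(F)F` a methylthio group sits on C6, right beside the ring oxygen, while C1, on the other side of that oxygen, carries a hydrogen. On the other partner, the aldehyde carbon C2 carries a difluoromethyl group and is double-bonded to O9. So the sulfur group stands on one reacting carbon of the furan, and the fluorinated group stands on the reacting carbon of the aldehyde.

Two bonds form: C6-C2 and C1-O9. C2-O9 drops to a single bond, C6-C3 and C8-C1 each drop to a single bond, and C3-C8 rises to a double bond. In the product, C6 is bonded to sulfur, the old ring oxygen, C3 and C2, and the difluoromethyl group is still on C2.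

The step drawn here, read from left to right, is a hetero-Diels-Alder reaction of a diene with a heterodienophile.

The saddle point for this step is the exo one, and there the reacting atoms form a ring of six atoms. That saddle point and the minima on both sides were optimised at B3LYP-D3(BJ)/def2-SVP, and every other level named below is a single point on those geometries. Anyone planning this with the aldehyde in hand asks two things. How high is the barrier, and how far does that figure differ from level to level? Here the level is B3LYP-D3(BJ)/def2-SVP in the gas phase, energies are told in electronic energy and a barrier is measured from the separated molecules, save where something else is named.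

With a new basis set, set against B3LYP-D3(BJ)/def2-SVP, B3LYP-D3(BJ)/6-31G(d)//B3LYP-D3(BJ)/def2-SVP lowers the barrier, counted from the separated molecules, by 1.3 kcal/mol; both barriers are in electronic energy in the gas phase. With a new functional on the original basis set, set against B3LYP-D3(BJ)/def2-SVP, PBE0-D3(BJ)/def2-SVP//B3LYP-D3(BJ)/def2-SVP lowers the barrier, counted from the separated molecules, by 3.5 kcal/mol; both barriers are in electronic energy in the gas phase. With a third functional, again on that basis set, set against B3LYP-D3(BJ)/def2-SVP, ωB97X-D/def2-SVP//B3LYP-D3(BJ)/def2-SVP raises the barrier, counted from the separated molecules, by 2.2 kcal/mol; both barriers are in electronic energy in the gas phase.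

As for the climb itself, the barrier in electronic energy above the separated molecules in the gas phase, always with the saddle point and the minima on both sides as optimised at B3LYP-D3(BJ)/def2-SVP, comes to 18.3 kcal/mol at B3LYP-D3(BJ)/def2-SVP, 17.0 kcal/mol at B3LYP-D3(BJ)/6-31G(d), 14.8 kcal/mol at PBE0-D3(BJ)/def2-SVP and 20.5 kcal/mol at ωB97X-D/def2-SVP.

What about the two ends of the step, taken on their own? The levels come in the same sequence here. First stands a reaction energy of -2.3 kcal/mol between the separate, relaxed molecules of the two sides, in electronic energy at B3LYP-D3(BJ)/def2-SVP in the gas phase. Next comes a reaction energy of -4.6 kcal/mol between the separate, relaxed molecules of the two sides, in electronic energy at B3LYP-D3(BJ)/6-31G(d)//B3LYP-D3(BJ)/def2-SVP in the gas phase. Then comes a reaction energy of -10.1 kcal/mol between the separate, relaxed molecules of the two sides, in electronic energy at PBE0-D3(BJ)/def2-SVP//B3LYP-D3(BJ)/def2-SVP in the gas phase. Closing the set is a reaction energy of -5.7 kcal/mol between the separate, relaxed molecules of the two sides, in electronic energy at ωB97X-D/def2-SVP//B3LYP-D3(BJ)/def2-SVP in the gas phase.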